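What has to happen to the bonds in `C[C:4]#[C:7]C.C[B:9](C)[Br:1]>>C/[C:4](=[C:7](\C)[Br:1])[B:9](C)C`, and how large is the barrier of this step?

The bonds to be made are C4-B9 and C7-Br1, and the bond to be broken is B9-Br1. The step drawn here, read from left to right, is a haloboration of an alkyne, boron and the halogen adding to one side over four centres. Let us take the two molecules in turn. The alkyne `C[C:4]#[C:7]C` is an open chain of four carbons: C4 and C7 are joined by a triple bond, and each of them carries one methyl group. The alkyne is symmetrical as drawn, and the labels alone tell these two carbons apart. The borane `C[B:9](C)[Br:1]` is bromodimethylborane: its boron atom B9 bears two methyl groups and Br1, three substituents in all, and neither molecule has a formal charge. In the product `C/[C:4](=[C:7](\C)[Br:1])[B:9](C)C`, C4 now bears boron and a methyl group, C7 bears bromine and a methyl group, and the link between them is drawn as a double bond, with B9 and Br1 on the same side of it.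

The two barriers told here count from the separated molecules; in this class two molecules meet at the saddle point; all at B3LYP-D3(BJ)/def2-SVP, geometries and harmonic frequencies too, as ideal gases at 298.15 K and 1 atm each. To reach a free energy of activation the electronic barrier is corrected for zero-point energy, for thermal enthalpy and, through minus the temperature times its change, for entropy. For this step the calculation gives 9.4 kcal/mol in electronic energy and 23.9 kcal/mol in free energy: its correction is +14.5 kcal/mol. By itself the entropy term is +14.0 kcal/mol: two molecules that moved freely are one unit at the saddle point, and that motion is now vibration. Among 59 steps of this class the correction runs from +10.4 kcal/mol to +13.9 kcal/mol in four cases of five, with +12.3 kcal/mol as its median; the step told here lies over that range. An estimate for a further step of the class: its electronic barrier and 12.3 kcal/mol on top, give or take 1.9 kcal/mol; at least four counted steps in five bear that out. Applied here the rule yields 21.7 kcal/mol, the calculation 23.9 kcal/mol; that leaves 2.2 kcal/mol, which is outside the margin.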